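The forecaster reasoned that this step is an exchange of sigma bonds among four centres, with nothing at hand to relay the hydrogen. The structures themselves are quickly read. The first reactant is `C[CH:6]=O`, in which C6 carries a methyl group, a carbonyl oxygen and the hydrogen H6. The second reactant is `[H]/N=[C:1](\N)[CH:2]=O`, in which C1 carries the imine nitrogen, the amino group and the formyl carbon C2. The products are `[H]/N=[C:1](\N)[C:6](C)=O` and `O=[CH2:2]`. Set side by side, the two drawings show four changes. C6-H6 breaks and C1-C2 breaks. H6-C2 forms and C6-C1 forms. The four reacting atoms make up a ring of four atoms at the transition state.

From such an arrangement the forecaster expected a very high barrier, because two sigma bonds would have to break and two would have to form in a closed-shell ring of four. It thought that this arrangement should be electronically unfavourable. Some relief was expected from the carbonyl groups on C2 and C6. The forecaster argued that both carbons could take on acyl character and that their pi systems could stabilise partial charge or radical character. It reasoned further that the link from C1 to C2 should be a fairly weak one. The barrier should therefore come out somewhat under that of a pure metathesis of an alkane, in the forecaster's view.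

On the position of the transition state, the forecaster reasoned that the types of bond are conserved, so the two sides should be close in energy. The saddle point was therefore expected to be central.

For the geometry, the forecaster pictured the hydrogen between C6 and C2. It expected the distance from C6 to H6 to be that of a hydrogen shared between two carbons. The bond from C1 to C2 should lengthen substantially from a normal single bond, the forecaster thought. It pictured the formyl fragment as a unit that would accept the hydrogen while it parts from C1.

The RGD1 data set gives the saddle point and the energies: electronic energies at B3LYP-D3/TZVP in the gas phase, each side as the set optimised it, each molecule on its own. Ours, on the set's geometries, are the bond orders (Wiberg, IAO basis) and the IAO charges, at B3LYP-D3(BJ)/def2-SVP. The set assigned the saddle point to this reaction with a trained classifier, and it reports no path followed from it at a DFT level.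

The geometry of the ring comes first, and within it the hydrogen. The optimised saddle point has a C6-H6 distance of 1.36 Å at the transition state and an H6-C2 distance of 1.29 Å. On the breaking bond to hydrogen, the forecast of 1.40 Å for C6-H6 is 0.04 Å longer than the calculated value and counts as a hit. The two carbon-carbon contacts of the ring are the next question. Here the structure shows a C1-C2 distance of 1.99 Å and a C6-C1 distance of 2.07 Å. For the breaking carbon-carbon bond, the forecast of 2.10 Å for C1-C2 is 0.11 Å longer than the calculated value and counts as a hit.

Lengths of different kinds of bond are hard to set against each other, and the bond orders put all four on one scale. For the two breaking bonds, the bond order of C6-H6 at the transition state, 0.39, and that of C1-C2, 0.40, are about the same. For the two forming bonds, the bond order of C6-C1 at the transition state, 0.34, is smaller than that of H6-C2, 0.48. Each bond order can then be read as a share of the change between the reactant and the product. On the breaking side, C6-H6 stands at 57% of its change in bond order at the transition state, and C1-C2 stands at 58% of its change in bond order. On the forming side, H6-C2 stands at 52% of its change in bond order, and C6-C1 stands at 35% of its change in bond order. Among the carbon-carbon bonds, C1-C2 is further along than C6-C1 at the transition state. Over the whole ring, the four forming and breaking bonds have made 51% of their change in bond order on average at the transition state, and the analysis assigns a synchronicity of 0.90 at the transition state. Where that places the saddle point between the two sides: the blind forecast that the transition state would be central holds: the saddle point is central.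

The energies come after the geometry. The two sides of the reaction are separated by a reaction energy of 1.7 kcal/mol. The back reaction, in which formaldehyde returns H6 to C6, has a reverse barrier above the separate products that comes to 68.3 kcal/mol. In the forward direction the calculation finds a barrier of 70.1 kcal/mol above the separate reactants. Against this number, the blind forecast of 85.0 kcal/mol for the barrier lies 14.9 kcal/mol over the calculated value.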